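Here is what I have: `CC/[N:8]=[C:3](\C)[N-:2][N+:5]#[C:9]C>>CC[n:8]1[c:9](C)[n:5][n:2][c:3]1C`. An ethyl group sits on N8. N8 carries a double bond to C3, and C3 bears a methyl group. C3 is also joined to N2, which has the formal negative charge. N2 is joined to N5, which has the formal positive charge, and N5 carries a triple bond to C9. C9 bears the second methyl group. The open chain of five atoms runs from N8 to C9.

One bond is marked as new: C9-N8 forms. It joins the two ends of that chain, so a ring closes. The ring of the drawn product holds five atoms, three of them nitrogen and two of them carbon. The formal charges are gone from the drawing.

As drawn, from left to right, this step is a ring closure of an N-imidoyl nitrile imine to a 4H-1,2,4-triazole.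

Now I write down what is open. How high is the saddle point on the way to that ring? Does the number stay put when I change the kind of energy? What does the standard state do to it? Where does the step end?

I fix the convention now. Barriers are counted from the minimum at the reactant end of the path; unless something else is named they are given in electronic energy, in the gas phase, at ωB97M-V/def2-TZVP//B3LYP-D3(BJ)/def2-SVP.

I begin with the bare electronic energy. The calculation finds a 3.4 kcal/mol barrier in electronic energy above the minimum at the reactant end of the path at ωB97M-V/def2-TZVP//B3LYP-D3(BJ)/def2-SVP in the gas phase.

Next I bring in the zero-point energy of the vibrations. That gives me a 2.9 kcal/mol barrier in electronic energy with zero-point energy above the minimum at the reactant end of the path at ωB97M-V/def2-TZVP//B3LYP-D3(BJ)/def2-SVP in the gas phase.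

The thermal terms take me on to enthalpy, where I note a 2.4 kcal/mol barrier in enthalpy above the minimum at the reactant end of the path at ωB97M-V/def2-TZVP//B3LYP-D3(BJ)/def2-SVP in the gas phase.

Free energy is my next stop. With every vibration treated as harmonic, I write down a 4.0 kcal/mol barrier in free energy (harmonic, 1 atm) above the minimum at the reactant end of the path at ωB97M-V/def2-TZVP//B3LYP-D3(BJ)/def2-SVP in the gas phase.

Now I deal with the soft vibrations. The treatment after Grimme places the entropy of each vibration between that of a harmonic oscillator and that of a free rotor, the softer the vibration the closer to the rotor, while zero-point energy and enthalpy stay harmonic. With that treatment I note a 3.6 kcal/mol barrier in free energy (low modes after Grimme, 1 atm) above the minimum at the reactant end of the path at ωB97M-V/def2-TZVP//B3LYP-D3(BJ)/def2-SVP in the gas phase.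

The standard state is my last switch. For the harmonic treatment I now have a 4.0 kcal/mol barrier in free energy (harmonic, 1 M) above the minimum at the reactant end of the path at ωB97M-V/def2-TZVP//B3LYP-D3(BJ)/def2-SVP in the gas phase. For the treatment after Grimme I have a 3.6 kcal/mol barrier in free energy (low modes after Grimme, 1 M) above the minimum at the reactant end of the path at ωB97M-V/def2-TZVP//B3LYP-D3(BJ)/def2-SVP in the gas phase.

That leaves the end of the path. The step has a -57.7 kcal/mol reaction energy in electronic energy between the minima at the two ends of the path at B3LYP-D3(BJ)/def2-SVP in the gas phase. It also has a -64.0 kcal/mol reaction energy in electronic energy between the minima at the two ends of the path at ωB97M-V/def2-TZVP//B3LYP-D3(BJ)/def2-SVP in the gas phase.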